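Look at the step on the board: `COC(=O)c1ccc([C:8]#[N+:2][N-:1][C:7](C)=[O:6])cc1>>COC(=O)c1ccc(-[c:8]2[n:2][n:1][c:7](C)[o:6]2)cc1`. The step drawn here, read from left to right, is a ring closure of an N-acyl nitrile imine to a 1,3,4-oxadiazole.

What has to be made and what has to be broken? One new bond forms, C8-O6, and no bond breaks outright. Three bonds change their order as drawn: C8-N2 drops to a double bond, C7-O6 drops to a single bond, and N1-C7 rises to a double bond.

Now, what sits at these atoms in the reactant? Read the drawing along the chain. C8 bears a benzene ring and is triply bonded to N2. That benzene ring carries a methyl ester group at the position para to C8. N2 has a formal positive charge and is joined to N1, which has a formal negative charge. You can therefore place both charges on neighbouring nitrogen atoms. N1 is joined to C7, the carbonyl carbon, and C7 bears a methyl group and a double bond to O6.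

How many atoms does that chain hold? Count them with me: C8, N2, N1, C7, O6. That makes five atoms in an open chain, with C8 at one end and O6 at the other, so C8-O6 closes a ring.

What is new in the product? It has a five-membered ring made of those five atoms, and its structure is drawn with no formal charges. C8 now bears the benzene ring, N2 and O6, while C7 bears the methyl group, N1 and O6.

Both barriers count from the reactant at its lowest located minimum, at B3LYP-D3(BJ)/def2-SVP in the gas phase, with geometries and harmonic frequencies of that level; in this class one molecule passes through the saddle point. Zero-point energy is what a molecule's vibrations keep at absolute zero; a barrier takes in its change from starting point to saddle point. A correction of -0.3 kcal/mol leads from 6.0 kcal/mol in electronic energy to 5.7 kcal/mol with zero-point energy. 97 reactions counted for the class: a median correction of -0.4 kcal/mol, four in five between -0.5 kcal/mol and -0.3 kcal/mol. Among these reactions a correction of -0.4 kcal/mol brought the electronic barrier to the one with zero-point energy, within a margin of 0.1 kcal/mol, in at least four cases in five. What the median correction gives here, 5.6 kcal/mol, misses the computed 5.7 kcal/mol by 0.1 kcal/mol: inside the margin.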